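`COC(=O)[N-:1][N+:3](C)=[CH2:4].C1CC1[C:9]#[CH:8]`

C4-C9 and N1-C8 are the two bonds you have to make, and you find their atoms in this reaction: `COC(=O)[N-:1][N+:3](C)=[CH2:4].C1CC1[C:9]#[CH:8]>>COC(=O)[N:1]1[N:3](C)[CH2:4][C:9](C2CC2)=[CH:8]1`. The step drawn here, read from left to right, is a 1,3-dipolar cycloaddition of an azomethine imine to an alkyne. What stands on the left? You have the azomethine imine `[CH2:4]=[N+:3](C)[N-:1]C(=O)OC`, in which N3 carries a positive charge, a methyl group and a double bond to the methylene carbon C4, while its neighbour N1 carries a negative charge and a methoxycarbonyl group. Its partner is `[CH:8]#[C:9]C1CC1`, an alkyne with a cyclopropyl group on C9 and one hydrogen on C8. And on the right? You have `COC(=O)[N:1]1[CH:8]=[C:9](C2CC2)[CH2:4][N:3]1C`, a five-membered ring with two adjacent nitrogens. Which end of the alkyne goes where? The methylene carbon C4 bonds to C9, the alkyne carbon with the cyclopropyl group, and N1 bonds to C8, the alkyne carbon with the hydrogen. What is lost on the way across? No bond breaks outright, but two bonds lose a share of their multiple bonding. C4-N3 drops to a single bond. C9-C8, a triple bond on the left, is a double bond on the right. The formal charges on N1 and N3 are gone in the product. Both levels are run on one set of geometries, from B3LYP-D3(BJ)/def2-SVP; all energies are electronic energies in the gas phase; reaction energies are differences between the separate, relaxed molecules of the two sides. The reaction energy of this step is -67.4 kcal/mol at B3LYP-D3(BJ)/def2-SVP, -66.3 kcal/mol at ωB97M-V/def2-TZVP: a shift of +1.1 kcal/mol. Within the class, over 448 counted steps, the median shift is +1.9 kcal/mol, with eight of ten between +0.8 kcal/mol and +3.0 kcal/mol; this step is among those counted and lies inside that span. On a further step of the class, the reaction energy at ωB97M-V/def2-TZVP is estimated as the one at B3LYP-D3(BJ)/def2-SVP plus 1.9 kcal/mol, give or take 1.1 kcal/mol (how far that span reaches from its median); the margin tells how well the one level can stand in for the other in this class, not how accurate either is; the margin, 1.1 kcal/mol, is more than half of the median's 1.9 kcal/mol: the rule tells which way the reaction energy shifts rather than by how much. On this step: -67.4 kcal/mol plus 1.9 kcal/mol gives -65.5 kcal/mol; the value computed at ωB97M-V/def2-TZVP is -66.3 kcal/mol, 0.8 kcal/mol away, inside the margin; taken over unchanged, the value at B3LYP-D3(BJ)/def2-SVP would lie 1.1 kcal/mol from the one at ωB97M-V/def2-TZVP.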